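The bonds to be made and broken carry the atom labels of the drawn reaction, `C[N+:2](=[CH2:3])[C-:8](C#N)[C:6](C)=[O:1]>>C[N:2]1[CH2:3][O:1][C:6](C)=[C:8]1C#N`. As drawn, from left to right, this step is a ring closure of an acyl azomethine ylide to a 4-oxazoline. C3-O1 forms and no bond breaks outright: N2-C3 drops to a single bond, C6-O1 drops to a single bond, and C8-C6 rises to a double bond. In the open-chain reactant, N2 carries the formal positive charge and a methyl group, and it is double-bonded to the methylene carbon C3. C8, bonded to N2, carries the formal negative charge and the cyano group. C6 is the carbonyl carbon of an acetyl group, with O1 as its oxygen. The product carries no formal charge, and its five-membered ring runs through N2, C3, O1, C6 and C8. Barriers are heights above the reactant at its lowest located minimum; the barriers told here are electronic energies, all at B3LYP-D3(BJ)/def2-SVP; a solvent model enters by single points alone, on the geometries optimised in the gas phase. For this step a barrier of 9.6 kcal/mol in the gas phase stands beside one of 10.1 kcal/mol in a conductor-like polarizable continuum model of acetonitrile; that makes a shift of +0.5 kcal/mol. Taking the 43 counted steps of the class together, the barrier shifts by a median of +1.2 kcal/mol, in eight of ten steps by +0.4 kcal/mol to +2.0 kcal/mol; this step belongs to those counted and lies within that span. Should a further step of the class come up, the class's rule gives that step's barrier in the conductor-like model of acetonitrile as the one in the gas phase plus 1.2 kcal/mol, the margin being 0.8 kcal/mol (so far does the span reach from its median); what the margin covers is the shift's spread among the counted steps, not a model's error; at 0.8 kcal/mol the margin is over half of the median's 1.2 kcal/mol: the rule says which way the barrier shifts rather than how far. Taking this step as the case, 9.6 kcal/mol plus 1.2 kcal/mol is 10.8 kcal/mol; the barrier computed in the conductor-like model of acetonitrile is 10.1 kcal/mol, a distance of 0.7 kcal/mol, inside the margin; had nothing been added, only 0.5 kcal/mol would lie between the two: this step is served better without the rule.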